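Groups first, as drawn in `[H]/N=[C:8](\N)[C:5](=[O:9])[N:7](C)O>>[O+:9]#[C-:5].[H]/N=[C:8](\N)[N:7](C)O`: C8 carries an imine nitrogen with its hydrogen and an amino group, and its third neighbour is C5. C5 is a carbonyl carbon, double-bonded to O9 and single-bonded to both C8 and N7. N7 carries a methyl group and a hydroxy group, and seen from that side the reactant is an amide. The steps of one class all share one pattern of changing bonds between the same elements; in this step a carbon-nitrogen bond forms, a carbon-carbon bond breaks, a carbon-nitrogen bond breaks and a carbon-oxygen double bond becomes a triple bond; the members are steps that start from one molecule, taken from a public data set and computed anew. Membership goes by the changing bonds and by which of them share an atom, not by what else the molecule bears; the largest member has 10 non-hydrogen atoms. One molecule goes in and two come out. C5-C8 breaks and N7-C5 breaks, which strips C5 of both its single bonds. C5-O9 rises to a triple bond, and C5 and O9 end up as carbon monoxide, `[C-:5]#[O+:9]`, with a formal minus charge on C5 and a formal plus charge on O9. At the saddle point C5, N7 and C8 form a three-membered ring, and O9 lies outside it. In the second product, `[H]/N=[C:8](\N)[N:7](C)O`, the new bond is N7-C8: the two atoms that both sat on C5 are now direct neighbours, C8 bearing the imine nitrogen and the amino group, N7 the methyl and hydroxy groups. Both barriers count from the minimum at the reactant end of the path, at B3LYP-D3(BJ)/def2-SVP in the gas phase, with geometries and harmonic frequencies of that level; in this class one molecule passes through the saddle point. The zero-point energy is the vibrational energy left at absolute zero; the saddle point's share less the starting point's is added to the electronic barrier. This step's barrier goes from 89.4 kcal/mol in electronic energy to 86.5 kcal/mol with zero-point energy: by -2.9 kcal/mol. In the 61 steps counted for this class the median correction is -3.0 kcal/mol, four in five from -3.6 kcal/mol to -2.3 kcal/mol; this step's correction lies inside that range. For a further step of the class: its electronic barrier less 3.0 kcal/mol, margin 0.7 kcal/mol: enough in at least four of five counted steps. Here: 89.4 kcal/mol less 3.0 kcal/mol leaves 86.4 kcal/mol, against 86.5 kcal/mol computed: 0.1 kcal/mol apart, inside the margin.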